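I start with what is drawn. The azide is `C[N:5]=[N+:3]=[N-:8]`. A methyl group sits on N5, N3 stands in the middle, and N8 is the bare terminal nitrogen. The alkene is `CCO[C:1]1=[CH:9]CCC1`. An ethoxy group sits on C1, bound through its oxygen. C9 is the other alkene carbon, and it carries one hydrogen. Both carbons belong to a five-membered ring.

The azide has two ends. The double bond has two ends as well. That gives two ways to join them, and I write both down. One way puts the ethoxy-bearing carbon at the terminal nitrogen: `C[N:5]=[N+:3]=[N-:8].CCO[C:1]1=[CH:9]CCC1>>CCO[C@@:1]12CCC[C@@H:9]1[N:5](C)[N:3]=[N:8]2`. On this path N5-C9 forms and N8-C1 forms. The other way puts the ethoxy-bearing carbon at the substituted nitrogen and leads to `CCO[C@:1]12CCC[C@H:9]1[N:8]=[N:3][N:5]2C`. On this path N5-C1 forms and N8-C9 forms. Each product holds a new ring of three nitrogens and two carbons, fused to the old ring at C1 and C9. C1-C9 and N3-N5 each drop to a single bond on both paths. The two paths differ in which end of the azide meets which carbon.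

Now I look at what the structures led a forecaster to think. The forecaster reasoned that the ethoxy oxygen would push electron density onto C9. It reasoned that C9 would be the nucleophilic end of the alkene. C1 was expected to carry positive charge once C9 had begun to bond. The forecaster thought that N8 would be the electrophilic end of the azide. N5 was expected to act as the donor in a second, lagging bond. The forecaster judged that N8 to C9 with N5 to C1 would be the matched pairing. The forecaster argued that the opposite pairing would have no charge complementarity. The forecaster expected that the ethoxy-bearing carbon at substituted nitrogen path would have the lower barrier. It judged that the gap between the two barriers would be clear.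

Now the energies. The level is ωB97M-V/def2-TZVP//B3LYP-D3(BJ)/def2-SVP in the gas phase, the energies are given in electronic energy and a barrier is counted from the separated molecules, unless something else is named. The blind forecast that the ethoxy-bearing carbon at substituted nitrogen path would have the lower barrier holds: the barrier in electronic energy above the separated molecules at ωB97M-V/def2-TZVP//B3LYP-D3(BJ)/def2-SVP in the gas phase on the ethoxy-bearing carbon at substituted nitrogen path, 20.4 kcal/mol, is lower than that on the ethoxy-bearing carbon at terminal nitrogen path, 23.4 kcal/mol. On the size of the gap, the blind forecast of 5.0 kcal/mol for the gap by which the ethoxy-bearing carbon at substituted nitrogen path would lie below the other, both barriers taken in electronic energy above the separated molecules at ωB97M-V/def2-TZVP//B3LYP-D3(BJ)/def2-SVP in the gas phase, came out 2.0 kcal/mol too large, which counts as a hit.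

I commit to the result of the calculation. The ethoxy-bearing carbon at substituted nitrogen path is favoured over the ethoxy-bearing carbon at terminal nitrogen path, of the paths computed. I note the gap itself: the barrier in electronic energy above the separated molecules at ωB97M-V/def2-TZVP//B3LYP-D3(BJ)/def2-SVP in the gas phase of the ethoxy-bearing carbon at substituted nitrogen path lies 3.0 kcal/mol below that of the ethoxy-bearing carbon at terminal nitrogen path. A second pair of barriers stands beside these: the barrier in electronic energy above the separated molecules at B3LYP-D3(BJ)/def2-SVP in the gas phase on the ethoxy-bearing carbon at substituted nitrogen path, 12.9 kcal/mol, is lower than that on the ethoxy-bearing carbon at terminal nitrogen path, 16.8 kcal/mol. Now the products. The reaction energy in electronic energy between the separate, relaxed molecules of the two sides at ωB97M-V/def2-TZVP//B3LYP-D3(BJ)/def2-SVP in the gas phase on the ethoxy-bearing carbon at substituted nitrogen path, -34.7 kcal/mol, is lower than that on the ethoxy-bearing carbon at terminal nitrogen path, -33.2 kcal/mol.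

Next I go to the saddle points. On each path the reacting atoms form a ring of five atoms at the transition state. I fix my terms before I judge the bonds. By bond order is meant the Wiberg bond order in the IAO basis, by charge the IAO charge, at B3LYP-D3(BJ)/def2-SVP. The transition state is early in both paths.

I turn to the ethoxy-bearing carbon at terminal nitrogen path. Its saddle point has lengths of 2.16 Å for N5-C9 and 2.22 Å for N8-C1 at the transition state of the ethoxy-bearing carbon at terminal nitrogen path. N5-C9 and N8-C1 are about equally far along at the transition state of the ethoxy-bearing carbon at terminal nitrogen path.

I turn to the ethoxy-bearing carbon at substituted nitrogen path. Its saddle point has lengths of 2.29 Å for N5-C1 and 2.07 Å for N8-C9 at the transition state of the ethoxy-bearing carbon at substituted nitrogen path. At the transition state of the ethoxy-bearing carbon at substituted nitrogen path, N8-C9 is further along than N5-C1.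

Now the charges at the two saddle points, starting with the terminal nitrogen. The charge on N8 at the transition state of the ethoxy-bearing carbon at terminal nitrogen path, -0.23 e, and that at the transition state of the ethoxy-bearing carbon at substituted nitrogen path, -0.21 e, are about the same. Then the substituted nitrogen. The charge on N5 at the transition state of the ethoxy-bearing carbon at terminal nitrogen path, -0.21 e, is more positive than that at the transition state of the ethoxy-bearing carbon at substituted nitrogen path, -0.26 e.

Does the barrier go along with the charge on N5 in this pair?

In this pair the lower barrier in electronic energy above the separated molecules at ωB97M-V/def2-TZVP//B3LYP-D3(BJ)/def2-SVP in the gas phase goes with the more negative charge on N5 at the transition state.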